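Notes to self on the ring closure of `C=[C:7]=[C:5](C)/[C:9](C)=[N:1]/N` to `C=[C:7]1[N:1](N)[C:9](C)=[C:5]1C`.

Start with who sits where. N1 is the imine nitrogen, and it carries an amino group. N1 is doubly bonded to C9, which bears a methyl group. C9 is singly bonded to C5, which bears the other methyl group. C5 is doubly bonded to C7, and C7 is the middle carbon of the allene, with a terminal methylene group on its far side. So there is a chain of four atoms, N1, C9, C5, C7, with double bonds at both ends.

What has to happen, read off the drawings: N1-C7 forms, and that closes a ring of four atoms. C9-N1 drops to a single bond. C5-C7 drops to a single bond. C9-C5 rises to a double bond. The methylene group stays doubly bonded to C7 and ends up outside the ring. The amino group stays on N1.

Now the expectations from the structures alone. The forecaster pictured a ring closure of a four-atom pi system, passing through one transition state. It reasoned that making a four-membered ring should be costly. It thought the allene's middle carbon would be a good place to attack, and it thought the amino-bearing nitrogen would attack with some nucleophilic character. The barrier was therefore expected to come out somewhat below that of a plain diene closure. The forecaster assumed a product about level with the reactant or a bit above it, so it expected the transition state to sit in the middle of the bond changes. It also expected one climb and one descent, with no intermediate or shelf on the way.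

Conventions for these notes: by bond order is meant the Wiberg bond order in the IAO basis, by charge the IAO charge. And for energies: what follows is electronic energy at B3LYP-D3(BJ)/def2-SVP in the gas phase wherever nothing else is named, with each barrier counted from the minimum at the reactant end of the path.

Walking the path from the reactant end, the thing to watch is the gap between N1 and C7. The calculation finds that 26% into the stretch of the path in which the bonds change, the electronic energy at B3LYP-D3(BJ)/def2-SVP in the gas phase stands at 24.4 kcal/mol above the minimum at the reactant end of the path; N1-C7 is 2.19 Å long (bond order 0.24).

Next question: where is the top? The calculation finds that the transition state comes at 49% of the stretch of the path in which the bonds change. For the new bond itself, N1-C7 is half changed at 52% of that stretch. On the position of the transition state: the blind forecast that the transition state would be central holds: judged by how far the bond changes have come, the transition state is central.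

How high is the top? The calculation gives a barrier of 29.1 kcal/mol in electronic energy above the minimum at the reactant end of the path at B3LYP-D3(BJ)/def2-SVP in the gas phase. The single point on the same geometry gives a barrier of 31.3 kcal/mol in electronic energy above the minimum at the reactant end of the path at ωB97M-V/def2-TZVP//B3LYP-D3(BJ)/def2-SVP in the gas phase. On the height: the blind forecast of 29.0 kcal/mol for the barrier in electronic energy above the minimum at the reactant end of the path at B3LYP-D3(BJ)/def2-SVP in the gas phase came out 0.1 kcal/mol too low, which counts as a hit.

On the way the path is built: the blind forecast that the path would run in one stage holds: the path has a single stage.

Then to the product end, looking again at the distance from N1 to C7 and at where the energy stands. There the calculation finds that 100% into the stretch of the path in which the bonds change, the electronic energy at B3LYP-D3(BJ)/def2-SVP in the gas phase stands at 13.2 kcal/mol above the minimum at the reactant end of the path; N1-C7 is 1.51 Å long (bond order 0.94).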